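The task: follow the reaction `C=[CH:4][N:1]=O.[H]/[N:7]=[CH:6]/N>>C=[CH:4][NH:7][CH:6](N)[N:1]=O` along its path, and state where its transition state lies, how high its barrier stands and in what manner its bonds change.

The answer starts from the drawn structures. In `C=[CH:4][N:1]=O`, C4 carries a methylene end through a carbon-carbon double bond and is joined by a single bond to N1, and N1 carries an oxygen atom through a double bond. In `[H]/[N:7]=[CH:6]/N`, C6 carries an amino group and is joined by a double bond to N7, and N7 carries one hydrogen atom. In `C=[CH:4][NH:7][CH:6](N)[N:1]=O`, C4 keeps its methylene end, C6 keeps its amino group, N1 keeps its oxygen and N7 keeps its hydrogen. Comparing the two sides, C6-N1 forms, N7-C4 forms and C4-N1 breaks, while C6-N7 drops to a single bond. Two bonds form and one breaks. The vinyl group on N1 thus ends up on N7, and N1 with its oxygen ends up on C6. The atoms C4, N1, C6 and N7 are the ones to follow.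

For what comes next, barriers are counted from the complex of the two partners; unless something else is named they are given in electronic energy, in the gas phase, at B3LYP-D3(BJ)/def2-SVP. The bond orders are of Wiberg's kind, in the IAO basis and the charges are IAO charges.

The bonds to watch along the path are C6-N1, N7-C4 and C4-N1. At 1% of the stretch of the path in which the bonds change the electronic energy at B3LYP-D3(BJ)/def2-SVP in the gas phase is 20.0 kcal/mol above the complex of the two partners, with C6-N1 at 2.41 Å (bond order 0.04), N7-C4 at 2.33 Å (0.06), C4-N1 at 1.47 Å (1.03).

Where does the transition state lie? The transition state comes at 50% of the stretch of the path in which the bonds change, and judged by how far the bond changes have come, the transition state is central.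

In the calculation C4, N1, C6 and N7 form a ring of four atoms at that saddle point. The same three bonds are the ones to read there. At 50% of the stretch of the path in which the bonds change the electronic energy at B3LYP-D3(BJ)/def2-SVP in the gas phase is 59.1 kcal/mol above the complex of the two partners, with C6-N1 at 1.98 Å (bond order 0.40), N7-C4 at 1.78 Å (0.59), C4-N1 at 1.83 Å (0.57). At 50% of that stretch the path is not yet at its end: the energy there lies 57.4 kcal/mol above the minimum at the product end of the path. The calculation gives a 1.7 kcal/mol reaction energy in electronic energy between the minima at the two ends of the path at B3LYP-D3(BJ)/def2-SVP in the gas phase.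

How high is the barrier? The climb comes out as a 59.1 kcal/mol barrier in electronic energy above the complex of the two partners at B3LYP-D3(BJ)/def2-SVP in the gas phase. Beside it stands a 63.4 kcal/mol barrier in electronic energy above the complex of the two partners at ωB97M-V/def2-TZVP//B3LYP-D3(BJ)/def2-SVP in the gas phase.

How do the three changing bonds stand at the transition state? At the transition state, C6-N1, N7-C4 and C4-N1 are about equally far along. Along the path the bonds change in one stage.

Do N7-C4 and C6-N1 change one after the other? Along the path N7-C4 and C6-N1 change together.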